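Take this reaction and look at which groups sit on the reacting atoms: `N[C@H:6]([CH:9]=O)[CH2:7][NH2:4]>>N[CH:6]=[CH2:7].O=[CH:9][NH2:4]`. A class here gathers steps in which the same bonds change; in this step a carbon-nitrogen bond forms, a carbon-carbon bond breaks, a carbon-nitrogen bond breaks and a carbon-carbon single bond becomes a double bond; its fellow members are steps that start from one molecule, from two public data sets, recomputed here. Of a structure only the changing bonds, and which of them have an atom in common, decide on membership; 10 non-hydrogen atoms is the largest member's size.

What do you see on the left? A single molecule, an aldehyde chain of three carbons carrying two amino groups. C9 is the aldehyde carbon: it bears a double-bonded oxygen and one hydrogen. C6, its neighbour, is a stereocentre with an amino group and one hydrogen of its own, and it is bonded to both C9 and C7. C7 is a methylene carbon, and it carries the second amino group through N4. Which atoms take part? Four: C6, C7, C9 and N4. C9 and C7 are both bonded to C6, and N4 hangs on C7. The C7-N4 bond breaks and the C6-C9 bond breaks. A new bond N4-C9 forms, and C6-C7 rises to a double bond. At the saddle point these reacting atoms form a ring of four atoms. And what stands on the right? Two molecules. One is aminoethene: C6 now bears its amino group, one hydrogen and the double bond to C7, which bears two hydrogens. The other is formamide: C9 now bears its oxygen, its hydrogen and N4.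

In this class one molecule passes through the saddle point; level, geometries and harmonic frequencies: B3LYP-D3(BJ)/def2-SVP, gas phase; both barriers count from the minimum at the reactant end of the path. Zero-point energy is what a molecule's vibrations keep at absolute zero; a barrier takes in its change from starting point to saddle point. This step's barrier goes from 57.7 kcal/mol in electronic energy to 56.1 kcal/mol with zero-point energy: by -1.6 kcal/mol. Over 387 counted steps of the class: a median correction of -2.6 kcal/mol, -3.4 kcal/mol to -1.6 kcal/mol for four in five; this step's correction lies at the upper end of that range. To estimate a further step of this class, take 2.6 kcal/mol off its electronic barrier and expect to be within 1.0 kcal/mol, as for at least four in five counted steps. 57.7 kcal/mol less 2.6 kcal/mol leaves 55.1 kcal/mol; computed: 56.1 kcal/mol; the gap, 1.0 kcal/mol, lies inside the margin.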